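For the step `C[C:9](=O)[N:2](C)/[C:4](C)=[N:7]/C1OCCO1>>C[C:9](=O)[N:7](C1OCCO1)/[C:4](C)=[N:2]/C`, which bonds change, what sits at the reacting atoms, and how high is the barrier?

C9-N7 has to be made and C9-N2 has to be broken. The step drawn here, read from left to right, is a 1,3-shift of an acyl group between the two nitrogens of an amidine.

The reactant is a neutral molecule, and no atom in it carries a formal charge as drawn. Its amidine unit is the chain N2, C4, N7. C4 is joined to N2 by a single bond and to N7 by a double bond, and it also bears a methyl group. N2 has three neighbours: C4, a methyl group and C9, the carbonyl carbon of an acetyl group. C9 bears a carbonyl oxygen and a methyl group as well. N7 has two neighbours: C4 and a five-membered ring of three carbons and two oxygens. The ring is attached through its carbon that lies between the two oxygens.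

Four bonds change in this step. C9-N7 forms and C9-N2 breaks, so the acetyl group leaves N2 and is attached to N7 in the product. N2-C4 rises to a double bond and C4-N7 drops to a single bond. C4 keeps its three neighbours on both sides of the arrow, and none of the bonds of the five-membered ring stands among those that change. New in the product is an N7 with three single bonds, to C4, to the acetyl group and to the ring, while N2 bears its methyl group and is doubly bonded to C4.

Both barriers are electronic energies in the gas phase, counted from the reactant at its lowest located minimum, on geometries from B3LYP-D3(BJ)/def2-SVP. +1.6 kcal/mol: by so much this step's barrier moves from B3LYP-D3(BJ)/def2-SVP, 27.4 kcal/mol, to B3LYP-D3(BJ)/def2-TZVP, 29.0 kcal/mol. Over 51 steps of the class, computed alike, that change has a median of +0.2 kcal/mol; its middle eight tenths run from -0.3 kcal/mol to +1.0 kcal/mol: this step lies over the upper end of that span. The class's median move, +0.2 kcal/mol, is small: what counts on a next step of this class computed alike is the allowance: the barrier at B3LYP-D3(BJ)/def2-SVP with the median added came within 0.8 kcal/mol of the barrier at B3LYP-D3(BJ)/def2-TZVP in eight of ten or more of these steps. This step's own sum, 27.6 kcal/mol, misses its barrier at B3LYP-D3(BJ)/def2-TZVP by 1.4 kcal/mol: more than the allowance; without the median added the miss is 1.6 kcal/mol; this step is itself among the 51 steps counted.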